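Groups at the reacting atoms, straight off the drawing: `[CH2:5]=[O+:8][O-:9].N#Cc1cccc([CH:6]=[CH2:4])c1>>N#Cc1cccc([C@@H:6]2[CH2:5][O:8][O:9][CH2:4]2)c1`.

The step drawn here, read from left to right, is a 1,3-dipolar cycloaddition of a carbonyl oxide to an alkene.

The carbonyl oxide `[CH2:5]=[O+:8][O-:9]` has no substituent on its carbon: C5 is a methylene end with two hydrogens, O8 in the middle carries the formal plus charge, and terminal O9 carries the formal minus. The alkene `[CH2:4]=[CH:6]c1cccc(C#N)c1` is a vinyl group on a benzene ring. C4 is its methylene end, and C6 is the inner carbon, with one hydrogen and the ring attached directly. The cyano group stands meta to the vinyl group, on the ring and off the reacting atoms. The product `N#Cc1cccc(C2COOC2)c1` is one molecule, with a five-membered ring that holds two neighbouring oxygens and carries the cyanophenyl group as its one substituent.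

Two bonds form. C5-C6 forms between the methylene end of the carbonyl oxide and the aryl-bearing alkene carbon. O9-C4 forms between the terminal oxygen and the methylene end of the alkene. On the old double bonds, C5-O8 drops to a single bond, and C6-C4 drops to a single bond. The formal charges on O8 and O9 are gone on the product side, which is neutral at every atom. The labelled product has a stereo mark at C6, but C6 is not a stereocentre: only the labels tell its two ring arms apart.

Each reaction energy is the difference between the separate, relaxed molecules of the two sides: what the product side has, less what the reactant side has; in this class two molecules become one; the geometries, the harmonic frequencies and the energies all come from one level, B3LYP-D3(BJ)/def2-SVP in the gas phase; free energies are for ideal gases at 298.15 K, each species at 1 atm.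

This step has an electronic reaction energy of -64.7 kcal/mol; in free energy it stands at -46.3 kcal/mol: a correction of +18.4 kcal/mol.

Two molecules end as one, so free motion has turned into vibration: the entropy term alone comes to +14.3 kcal/mol; zero-point energy and thermal enthalpy make up the other +4.1 kcal/mol of the correction.

Leaving the class aside and counting all 22,021 computed steps in which two molecules become one, none larger than 28 non-hydrogen atoms, the median correction is +18.1 kcal/mol, four in five from +16.1 kcal/mol to +19.7 kcal/mol; without a class to go by, the estimate is the electronic reaction energy plus 18.1 kcal/mol, give or take 2.0 kcal/mol. The margin is too narrow for some kinds of joining, though, whose correction is only about 15 kcal/mol.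

Among 241 counted steps of this class the median correction is +17.9 kcal/mol; +17.2 kcal/mol to +18.6 kcal/mol holds four in five; the step told here stands inside that range.

On a further step of the class the estimate of the reaction energy in free energy is its electronic reaction energy plus 17.9 kcal/mol, give or take 0.7 kcal/mol (how far that range reaches from its median); both margins are on the correction between the two kinds of energy, neither on the level's own error.

For this step the count of molecules alone leads to -46.6 kcal/mol, the calculation to -46.3 kcal/mol: a gap of 0.3 kcal/mol, inside the count's margin of 2.0 kcal/mol.

The class's rule on this step: -64.7 kcal/mol plus 17.9 kcal/mol gives -46.8 kcal/mol, 0.5 kcal/mol from the computed -46.3 kcal/mol, inside the class's margin of 0.7 kcal/mol; of the two the rule by the count of molecules lands nearer.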